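Bonds to make and break in `C/[N+:4]([O-:8])=[CH:1]/c1ccc(F)cc1.C/[CH:6]=[CH:7]/C=O>>C[N:4]1[O:8][C@@H:6](C)[C@H:7](C=O)[C@H:1]1c1ccc(F)cc1`: C1-C7 and O8-C6 form, C1-N4 drops to a single bond, and C7-C6 drops to a single bond. As drawn, from left to right, this step is a 1,3-dipolar cycloaddition of a nitrone to an alkene.

Start with the left-hand molecule, the nitrone. Its carbon C1 carries one hydrogen and a phenyl ring with fluorine para to the point of attachment, and a double bond joins C1 to N4. N4 holds the formal plus charge and a methyl group. O8 hangs on N4 by a single bond and holds the formal minus charge. The three atoms that react in this molecule are C1, N4 and O8, in a row.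

The right-hand molecule is crotonaldehyde. C6 carries a methyl group and one hydrogen, C7 carries a formyl group and one hydrogen, and the methyl and formyl groups stand trans across the double bond as drawn. The formyl group and the fluorophenyl ring have no bond on the list of changes.

The pairing as drawn: C1, the carbon end of the nitrone, joins C7, the alkene carbon with the formyl group, and O8 joins C6, the alkene carbon with the methyl group. At the saddle point the reacting atoms form a ring of five atoms, and the transition state is endo, with the formyl group's carbonyl s-cis to the reacting C7-C6 double bond.

The product is an isoxazolidine, with C1-C7 and O8-C6 as its new bonds, and both formal charges are gone. In its five-membered ring, C1 bears the fluorophenyl group, C7 the formyl group, C6 the methyl group and N4 its methyl group, and C1, C7 and C6 are drawn as defined stereocentres.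

Counted from the separated molecules: electronic energies, gas phase, geometries from B3LYP-D3(BJ)/def2-SVP throughout. At B3LYP-D3(BJ)/def2-SVP this step's barrier is 4.5 kcal/mol, at B3LYP-D3(BJ)/def2-TZVP 11.0 kcal/mol: a move by +6.5 kcal/mol. The 299 steps of its class computed alike show +5.5 kcal/mol in the median for that change, eight of ten between +4.3 kcal/mol and +6.6 kcal/mol: this step lies inside that span. What to allow for on a next step of this class computed alike: 1.2 kcal/mol around the barrier at B3LYP-D3(BJ)/def2-SVP with the class's median added, as in eight of ten or more of these steps. Tried on this step: 10.0 kcal/mol expected, 11.0 kcal/mol found at B3LYP-D3(BJ)/def2-TZVP: off by 1.0 kcal/mol, inside the allowance.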